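`[N-:9]=[N+:3]=[O:1].C[C:5](C1OCCO1)=[CH2:4]>>C[C@:5]1(C2OCCO2)[N:9]=[N:3][O:1][CH2:4]1`

`[N-:9]=[N+:3]=[O:1].CC(C)(C)OC(=O)[C:5](C)=[CH2:4]>>CC(C)(C)OC(=O)[C@@:5]1(C)[N:9]=[N:3][O:1][CH2:4]1`

The two reactions shown share their class: either one, taken from left to right as drawn, is a 1,3-dipolar cycloaddition of nitrous oxide to an alkene.

One group separates the two structures: where the 1,3-dioxolan-2-yl member has a saturated five-membered ring, joined through its carbon between the two ring oxygens, the tert-butoxycarbonyl member has a carbonyl carbon that bears a tert-butoxy oxygen. Left-hand side, in each member: nitrous oxide, the chain N9-N3-O1 with a formal negative charge on N9 and a formal positive charge on N3, plus an alkene whose double bond runs from the methylene end C4 to C5. Right-hand side, in each member: one neutral molecule, a five-membered ring running C5, N9, N3, O1, C4 and back to C5. That ring has two bonds the left-hand side lacks, O1-C4 and N9-C5. Nothing is lost outright as drawn: O1-N3 drops to a single bond, C4-C5 drops to a single bond, and the formal charges on N9 and N3 are gone. The varied group sits directly on C5, an atom whose bonds change, on both sides: on the left C5 is an alkene carbon, on the right a ring carbon bonded to N9. Every atom of the group lies outside the new ring.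

Both reaction energies are defined alike: the difference between the separate, relaxed molecules of the two sides, with the left-hand side subtracted; only the level changes; the reaction energies stay electronic and in the gas phase; reactants and products keep the structures optimised at B3LYP-D3(BJ)/def2-SVP, at whichever level their energy is computed; two reaction energies within 1.0 kcal/mol of each other are too close to call; otherwise the more negative one is named as the lower.

The 1,3-dioxolan-2-yl member's reaction energy at M06-2X/def2-TZVP amounts to -11.6 kcal/mol, the tert-butoxycarbonyl member's to -6.6 kcal/mol, so that the 1,3-dioxolan-2-yl member lies 5.0 kcal/mol lower.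

For the reaction energy at ωB97M-V/def2-TZVP the calculation returns -13.7 kcal/mol for the 1,3-dioxolan-2-yl member and -8.9 kcal/mol for the tert-butoxycarbonyl member, so that the 1,3-dioxolan-2-yl member lies 4.8 kcal/mol lower.

The difference, the tert-butoxycarbonyl member's reaction energy less the 1,3-dioxolan-2-yl member's, is itself a reaction energy: that of a formal exchange, the tert-butoxycarbonyl member's reaction run forwards and the 1,3-dioxolan-2-yl member's run backwards.

On going from M06-2X/def2-TZVP to ωB97M-V/def2-TZVP the reaction energy of the 1,3-dioxolan-2-yl member shifts by -2.1 kcal/mol, the one of the tert-butoxycarbonyl member by -2.3 kcal/mol; that takes the difference from +5.0 kcal/mol to +4.8 kcal/mol: a change of 0.2 kcal/mol.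

From 216 reactions of this class 245 pairs were formed and counted: the median shift of a reaction energy is 2.2 kcal/mol in size, the median change of a difference 0.2 kcal/mol; eight in ten differences change by 0.5 kcal/mol or less; a lower member can be named at M06-2X/def2-TZVP in 173 pairs: at ωB97M-V/def2-TZVP the same member is lower in 167, the other in none, and the call is too close in 6; the pairs counted for the class include this pair.

Given a further pair from this class, take the difference as it stands at M06-2X/def2-TZVP and use that value at ωB97M-V/def2-TZVP: eight pairs out of ten stay within 0.5 kcal/mol; the lower member stays the lower in 167 of 173 pairs that can be ranked; for a single reaction energy the median shift is 2.2 kcal/mol: at least twice a difference's 0.2 kcal/mol; the counts compare one setting with the other and give no verdict on either level.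

This pair: a change of 0.2 kcal/mol in the difference, within the 0.5 kcal/mol that covers eight pairs in ten; and the 1,3-dioxolan-2-yl member keeps the lower reaction energy from M06-2X/def2-TZVP to ωB97M-V/def2-TZVP.

How often such an estimate holds was counted on some computed cases of the class; for further cases it may hold less often.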